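Question: for the step `CS(=O)(=O)[N:5]=[N+:7]=[N-:8].COC[C:6](C)=[CH2:1]>>COC[C@:6]1(C)[N:8]=[N:7][N:5](S(C)(=O)=O)[CH2:1]1`, how high is the barrier and how large is the reaction energy at each level of theory on one set of optimised structures?

The ring of atoms in which the bonds change has five members at the saddle point: N5, N7, N8, C6 and C1. N5, N7 and N8 are the azide chain of `CS(=O)(=O)[N:5]=[N+:7]=[N-:8]`, with the methanesulfonyl group on N5 and N8 at the free end. C1 and C6 are the double bond of `[CH2:1]=[C:6](C)COC`: C1 is the methylene end, and C6 carries the methyl and the methoxymethyl group. Two bonds form, N5-C1 and N8-C6. N5-N7 drops to a single bond, and so does C1-C6. The drawn product is `COC[C@@:6]1(C)[CH2:1][N:5](S(C)(=O)=O)[N:7]=[N:8]1`, with the sulfonyl group still on N5.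

The step drawn here, read from left to right, is a 1,3-dipolar cycloaddition of an azide to an alkene.

The saddle point and the minima on both sides were optimised at B3LYP-D3(BJ)/def2-SVP, and every other level is a single point on those structures. What barrier belongs to the level of the structures themselves, and how far does the number differ at the others?

The level is B3LYP-D3(BJ)/def2-SVP in the gas phase, the energies are given in electronic energy and a barrier is counted from the separated molecules, unless something else is named. The calculation finds a barrier that comes to 13.1 kcal/mol above the separated molecules, in electronic energy at B3LYP-D3(BJ)/def2-SVP in the gas phase. The step also carries a -30.6 kcal/mol reaction energy between the separate, relaxed molecules of the two sides, in electronic energy at B3LYP-D3(BJ)/def2-SVP in the gas phase.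

Next comes the level that shares its basis set with the level of the structures. Its single point yields a barrier that comes to 18.2 kcal/mol above the separated molecules, in electronic energy at ωB97X-D/def2-SVP//B3LYP-D3(BJ)/def2-SVP in the gas phase. Beside this barrier stands a -37.0 kcal/mol reaction energy between the separate, relaxed molecules of the two sides, in electronic energy at ωB97X-D/def2-SVP//B3LYP-D3(BJ)/def2-SVP in the gas phase. From B3LYP-D3(BJ)/def2-SVP to ωB97X-D/def2-SVP//B3LYP-D3(BJ)/def2-SVP the barrier, counted from the separated molecules, rises by 5.1 kcal/mol; both barriers are in electronic energy in the gas phase.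

What do the two remaining levels give, which share one basis set between them? The first of them has a barrier that comes to 22.6 kcal/mol above the separated molecules, in electronic energy at M06-2X/def2-TZVP//B3LYP-D3(BJ)/def2-SVP in the gas phase. For the two sides of the step it has a -28.3 kcal/mol reaction energy between the separate, relaxed molecules of the two sides, in electronic energy at M06-2X/def2-TZVP//B3LYP-D3(BJ)/def2-SVP in the gas phase. From B3LYP-D3(BJ)/def2-SVP to M06-2X/def2-TZVP//B3LYP-D3(BJ)/def2-SVP the barrier, counted from the separated molecules, rises by 9.5 kcal/mol; both barriers are in electronic energy in the gas phase.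

The last level has a barrier that comes to 20.2 kcal/mol above the separated molecules, in electronic energy at ωB97M-V/def2-TZVP//B3LYP-D3(BJ)/def2-SVP in the gas phase. With it goes a -31.5 kcal/mol reaction energy between the separate, relaxed molecules of the two sides, in electronic energy at ωB97M-V/def2-TZVP//B3LYP-D3(BJ)/def2-SVP in the gas phase. From B3LYP-D3(BJ)/def2-SVP to ωB97M-V/def2-TZVP//B3LYP-D3(BJ)/def2-SVP the barrier, counted from the separated molecules, rises by 7.1 kcal/mol; both barriers are in electronic energy in the gas phase.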